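Two bonds have to be made in `C[c:11]1[n:10][n:8][cH:4][n:3][n:1]1.CC[C:7]#[CH:6]>>CC[C:7]1=[CH:6][C@@H:4]2[N:8]=[N:10][C@@:11]1(C)[N:1]=[N:3]2`: C11-C7 and C4-C6. As drawn, from left to right, this step is a Diels-Alder reaction of an azine with an alkyne. The azine is a six-membered ring of four nitrogens and two carbons, with the nitrogens in two adjacent pairs, N1-N3 and N10-N8. Its two carbons stand opposite each other: C11 bears a methyl group and C4 a hydrogen. The alkyne is terminal: C6 bears a hydrogen and C7 an ethyl group. The new bonds join the methyl-bearing C11 to the ethyl-bearing C7, and C4 to C6, the alkyne carbon with the hydrogen. C7-C6 goes from a triple to a double bond. In the azine ring, C11-N1, C11-N10, N3-C4 and N8-C4 drop to single bonds, while N1-N3 and N10-N8 rise to double bonds. The product is a bicyclic cage with C11 and C4 as its bridgeheads, linked by three two-atom bridges: two of nitrogen and one of carbon. Gas phase, electronic energies, barriers from the separated molecules; the geometries come from B3LYP-D3(BJ)/def2-SVP. Between B3LYP-D3(BJ)/def2-SVP and ωB97M-V/def2-TZVP this step's barrier moves by +4.3 kcal/mol: from 14.5 kcal/mol to 18.8 kcal/mol. Computed alike, 182 steps of its class show a median move of +4.5 kcal/mol; between +3.6 kcal/mol and +5.9 kcal/mol fall eight of ten moves: this step lies inside that span. For a next step computed alike expect the barrier at ωB97M-V/def2-TZVP within 1.4 kcal/mol of its barrier at B3LYP-D3(BJ)/def2-SVP plus the class's median: the sum lay that near in eight of ten or more of the steps counted. Taken as it is, this step's barrier at B3LYP-D3(BJ)/def2-SVP misses the one at ωB97M-V/def2-TZVP by 4.3 kcal/mol; adding the median gives 19.0 kcal/mol and leaves 0.2 kcal/mol: within the allowance. This step is one of the 182 steps counted.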